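What is the barrier of the step `Cl[C:9]#[N+:8][N-:5]c1ccccc1.CO[C:1]#[C:3]C>>CO[c:1]1[c:9](Cl)[n:8][n:5](-c2ccccc2)[c:3]1C` in two kinds of calculation on one set of geometries, where does the difference place this step in its class, and what is to be allowed for on a next step of that class?

The step drawn here, read from left to right, is a 1,3-dipolar cycloaddition of a nitrile imine to an alkyne.

The bonds that have to be made are C9-C1 and N5-C3, and no bond is drawn as broken. The first reactant is a chain of three atoms. C9 carries a chlorine atom and a triple bond to N8; N8 carries the positive formal charge and a single bond to N5; N5 carries the negative formal charge and a phenyl group. The second reactant is an alkyne with different ends: the triple bond C1-C3 has a methoxy group on C1 and a methyl group on C3. The drawing pairs the ends of the chain with the ends of the alkyne in one particular way: chlorine-bearing C9 goes to methoxy-bearing C1, and phenyl-bearing N5 goes to methyl-bearing C3.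

The product has a new five-membered ring of C1, C9, N8, N5 and C3, and it carries no formal charges. In a drawing with localised bonds, C9-N8 and C1-C3 are both double bonds of that ring. C1 now has bonds to oxygen, C3 and C9, while N5 has bonds to N8, C3 and the phenyl ring.

Both barriers are electronic energies in the gas phase, counted from the separated molecules, on geometries from B3LYP-D3(BJ)/def2-SVP. At B3LYP/def2-SVP this step's barrier is 9.8 kcal/mol, at B3LYP-D3(BJ)/def2-SVP 2.5 kcal/mol: a move by -7.3 kcal/mol. Its class, 112 steps computed alike, has a median of -6.0 kcal/mol for that change, with eight of ten from -7.6 kcal/mol to -4.8 kcal/mol: this step lies inside that span. In eight of ten or more of these steps the class's median, added to the barrier at B3LYP/def2-SVP, gave the barrier at B3LYP-D3(BJ)/def2-SVP to within 1.6 kcal/mol: on a next step of the class computed alike allow for that much. With nothing added this step's barriers at B3LYP/def2-SVP and at B3LYP-D3(BJ)/def2-SVP lie 7.3 kcal/mol apart; the sum with the median, 3.8 kcal/mol, is 1.3 kcal/mol off, within the allowance. This step is one of the 112 steps counted.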